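Let us start at the board with the first molecule, drawn as a whole reaction: `O=[N+]([O-])c1ccc([C:4]2=[CH:6][C@@H:10]3[C:3](C(F)(F)F)=[CH:1][C@H:5]2[C:8](=O)[O:7]3)cc1>>O=[C:8]=[O:7].O=[N+]([O-])c1ccc(-[c:4]2[cH:5][cH:1][c:3](C(F)(F)F)[cH:10][cH:6]2)cc1`. Its partner is `COB(OC)[C:4]1=[CH:6][C@H:10]2[O:7][C:8](=O)[C@@H:5]1[CH:1]=[C:3]2C(F)(F)F`. Each is a bridged bicyclic lactone built on a six-membered carbocycle. C5 and C10 are the bridgeheads, and the lactone link runs from C5 through the carbonyl carbon C8 and O7 to C10. A trifluoromethyl group sits on C3, next to C10, in both molecules. The one thing we change sits on C4: a 4-nitrophenyl group in one member, a dimethoxyboryl group in the other. C4 is double bonded to C6 and singly bonded to C5. Our varied group therefore stands on no atom that loses a bond, but right next to one. C5-C8 and C10-O7 both break, carbon dioxide leaves, and the carbocycle remains as a benzene ring.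

What might the group on C4 do? The forecaster reasoned that the barrier would depend on how well the transition state spreads the electron density released as the two bonds loosen. It reasoned that C5 would become allylic toward C4-C6 as C5-C8 stretches, and that a group on C4 able to accept density would lower the energy; this last premise is probably mistaken, since C4 is the middle carbon of that allyl unit, and density from C5 would spread to C6 rather than to C4. On that premise, the forecaster expected the vacant orbital on boron to act as a capable acceptor right at C4. The forecaster judged that the nitro group would act remotely through its phenyl ring, and that its effect would arrive attenuated. The forecaster concluded that the dimethoxyboryl member should have the lower barrier, and it guessed a definite gap between the two.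

Now for the energies: barriers are counted from the reactant at its lowest located minimum; unless something else is named they are given in electronic energy, in the gas phase, at ωB97M-V/def2-TZVP//B3LYP-D3(BJ)/def2-SVP. The blind forecast that the dimethoxyboryl member would have the lower barrier does not hold: the barrier in electronic energy above the reactant at its lowest located minimum at ωB97M-V/def2-TZVP//B3LYP-D3(BJ)/def2-SVP in the gas phase for the 4-nitrophenyl member, 19.1 kcal/mol, is lower than that for the dimethoxyboryl member, 21.3 kcal/mol. On the size of the gap, the blind forecast of 1.5 kcal/mol for the gap by which the dimethoxyboryl member would lie below the other, both barriers taken in electronic energy above the reactant at its lowest located minimum at ωB97M-V/def2-TZVP//B3LYP-D3(BJ)/def2-SVP in the gas phase, came out 3.7 kcal/mol too large. Going from the 4-nitrophenyl member to the other, the barrier in electronic energy above the reactant at its lowest located minimum at ωB97M-V/def2-TZVP//B3LYP-D3(BJ)/def2-SVP in the gas phase of the dimethoxyboryl member lies 2.2 kcal/mol above that of the 4-nitrophenyl member.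

So let us look at the two saddle points, with one word on terms: by bond order is meant the Wiberg bond order in the IAO basis, at B3LYP-D3(BJ)/def2-SVP. The varied group stands next to C5. The bond to ask about next is C5-C8. The optimised structures have C5-C8 measuring 1.74 Å at the transition state of the 4-nitrophenyl member and C5-C8 measuring 1.77 Å at the transition state of the dimethoxyboryl member. Turning to the carbon-oxygen bond and to both breaking bonds as a pair, the two members are about the same in the C10-O7 distance and the mean share of their change in bond order that the two breaking bonds have made, all at the transition state. Inside the first molecule, at the transition state of the 4-nitrophenyl member, C10-O7 is further along than C5-C8. The second molecule gives this: C10-O7 is further along than C5-C8 at the transition state of the dimethoxyboryl member.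

How evenly do the two bonds change? The synchronicity at the transition state of the 4-nitrophenyl member, 0.72, is smaller than that at the transition state of the dimethoxyboryl member, 0.79.

At the end of the step stand carbon dioxide and the substituted benzene ring, and there the reaction energy in electronic energy between the separate, relaxed molecules of the two sides at ωB97M-V/def2-TZVP//B3LYP-D3(BJ)/def2-SVP in the gas phase for the 4-nitrophenyl member, -44.1 kcal/mol, is lower than that for the dimethoxyboryl member, -41.3 kcal/mol.

Finally we look at the level of the geometries itself, where the barrier in electronic energy above the reactant at its lowest located minimum at B3LYP-D3(BJ)/def2-SVP in the gas phase for the 4-nitrophenyl member, 14.4 kcal/mol, is lower than that for the dimethoxyboryl member, 16.3 kcal/mol.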